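`O=[C:7]=[C:2](F)F.CC[C:5]#[C:6]CC#N`

Start with what sits on the atoms that react. In the ketene, C2 carries two fluorines and is double-bonded to C7, and C7 is double-bonded to the oxygen. The alkyne has different groups at its two ends: C5 carries an ethyl group, and C6 carries a methylene, which sits between C6 and the cyano group.

Drawn out in full, with labels, the reaction is `O=[C:7]=[C:2](F)F.CC[C:5]#[C:6]CC#N>>CC[C:5]1=[C:6](CC#N)[C:7](=O)[C:2]1(F)F`.

The step drawn here, read from left to right, is a [2+2] cycloaddition of a ketene with an alkyne to a cyclobutenone.

Reading the drawing, two bonds form: C2-C5 and C7-C6. That pairs the carbon with the two fluorines with the carbon that holds the ethyl group, and the carbon that holds the oxygen with the carbon that holds the cyano side chain. C2-C7 drops to a single bond. C6-C5 stands as a triple bond on the left of the arrow and as a double bond on the right. The product `CC[C:5]1=[C:6](CC#N)[C:7](=O)[C:2]1(F)F` has a four-membered ring, with the carbonyl on C7, the two fluorines on C2, and the ring double bond between C5 and C6.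

That much comes from the drawing, and the rest has to come from the calculation. For the numbers from here on, unless something else is named, an energy here is an electronic energy at B3LYP-D3(BJ)/def2-SVP in the gas phase and a barrier is counted from the complex of the two partners, and the bond orders are of Wiberg's kind, in the IAO basis.

Take the two gaps that must close, C7 to C6 and C2 to C5. 1% of the way along the stretch of the path in which the bonds change, the electronic energy at B3LYP-D3(BJ)/def2-SVP in the gas phase lies 3.7 kcal/mol above the complex of the two partners; C2-C5 measures 2.97 Å (bond order 0.01), C7-C6 measures 2.41 Å (0.11).

Where does the transition state lie? The transition state lies at 16% of the stretch of the path in which the bonds change.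

Is that early or late? Early or late is judged here by the bond orders: on average the two forming bonds have come 20% of their way at the transition state (early under 40%, late over 60%), which makes it early; the place on the way, in per cent of the stretch, is a second measure.

How high is that point? The climb comes to a barrier of 6.0 kcal/mol in electronic energy above the complex of the two partners at B3LYP-D3(BJ)/def2-SVP in the gas phase. Beside it stands a barrier of 8.3 kcal/mol in electronic energy above the complex of the two partners at ωB97M-V/def2-TZVP//B3LYP-D3(BJ)/def2-SVP in the gas phase.

Which of the two new bonds has come further at that point? At the transition state, C2-C5 is less advanced than C7-C6.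

Do the two bonds change together or one after the other? Along the path C2-C5 lags behind C7-C6. Taking each bond on its own, C7-C6 is half changed at 21% of the stretch of the path in which the bonds change, and C2-C5 is half changed at 66% of that stretch. As for its shape, the path runs in two stages through a single transition state, with no minimum between them.

Now look once more at C2 and C5, and at C7 and C6. 99% of the way along the stretch of the path in which the bonds change, the electronic energy at B3LYP-D3(BJ)/def2-SVP in the gas phase lies 37.4 kcal/mol below the complex of the two partners; C2-C5 measures 1.65 Å (bond order 0.88), C7-C6 measures 1.48 Å (0.99).

The point at 99% of that stretch is not the path's end: its energy stands 33.5 kcal/mol above the minimum at the product end of the path. The calculation finds a reaction energy that comes to -70.9 kcal/mol in electronic energy between the minima at the two ends of the path at B3LYP-D3(BJ)/def2-SVP in the gas phase.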